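`C=[C:3](O[CH3:9])[O:1]N`

The ring in which the bonds change holds four atoms at the saddle point, C3, O1, H9 and C9, in the step `C=[C:3](O[CH3:9])[O:1]N>>C=[C:3]1O[CH2:9]1.N[OH:1]`. A carbon-carbon bond forms, a hydrogen-oxygen bond forms, a carbon-hydrogen bond breaks and a carbon-oxygen bond breaks: this step and the other members of its class, steps that start from one molecule, taken from two public data sets and computed anew, share this pattern of bonds. In the steps of one class the same bonds change and the same ones share an atom; the members have at most 10 non-hydrogen atoms.

What is the starting molecule? It is one open-chain molecule, `C=[C:3](O[CH3:9])[O:1]N`. A double bond joins C3 to a terminal methylene group, and single bonds join C3 to two oxygens. One of these oxygens, O1, carries an amino group. The other is an ether oxygen that carries C9, the carbon of a methyl group, and H9 is one of the three hydrogens on C9.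

Which bonds change? The C9-H9 bond breaks and the O1-H9 bond forms, which hands H9 from C9 to O1. The C3-O1 bond breaks and the C9-C3 bond forms, which joins C9 to C3 in place of O1.

What comes out? Two molecules stand on the product side, `C=[C:3]1[CH2:9]O1` and `N[OH:1]`. New in the first is a three-membered ring of C3, C9 and the ether oxygen, and C9 now bears two hydrogens. The second is hydroxylamine, in which O1 bears the former H9 and the amino group.

In this class one molecule passes through the saddle point; level, geometries and harmonic frequencies: B3LYP-D3(BJ)/def2-SVP, gas phase; both barriers count from the minimum at the reactant end of the path. Vibrations keep half a quantum each even at absolute zero: the zero-point energy; its change on the way to the saddle point goes into the barrier. The electronic barrier of this step, 97.5 kcal/mol, becomes 94.0 kcal/mol with zero-point energy: the correction amounts to -3.5 kcal/mol. The class is counted over 34 steps: their median correction is -5.5 kcal/mol, and four in five of them fall between -6.7 kcal/mol and -3.9 kcal/mol; the step told here lies over that range. With 5.5 kcal/mol taken off, the electronic barrier met the barrier with zero-point energy within 1.6 kcal/mol in at least four of five counted steps; the same serves for a further step of the class. Applied here the rule yields 92.0 kcal/mol, the calculation 94.0 kcal/mol; that leaves 2.0 kcal/mol, which is outside the margin.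

How often such an estimate holds was counted on some computed cases of the class; for further cases it may hold less often.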